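The two molecules of `C[N-:3][N+:5]#[C:9]C(F)(F)F.FC(F)(F)C[C:7]#[CH:4]>>C[n:3]1[n:5][c:9](C(F)(F)F)[cH:4][c:7]1CC(F)(F)F` carry fluorinated groups at or next to their reacting atoms. N3 bears a methyl group and C9 a trifluoromethyl group, with N5 between these two ends. In the second molecule C4 bears its hydrogen, and C7 bears a trifluoroethyl group through a methylene. Two bonds form, C9-C4 and N3-C7. The product holds a five-membered ring with two adjacent nitrogens. The step drawn here, read from left to right, is a 1,3-dipolar cycloaddition of a nitrile imine to an alkyne.

From these structures the forecaster reasoned that the trifluoromethyl group on C9 would pull electron density out of the dipole. The trifluoroethyl group on C7 was thought to withdraw only weakly through its methylene. The forecaster concluded that the pairing would be strongly polarized in neither direction. For the overall energy change, the forecaster reasoned that two pi bonds would be traded for two sigma bonds. It also reasoned that the product would gain stabilization from its new ring and that a high-energy dipole would be consumed.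

For what follows, energies are given in electronic energy at ωB97M-V/def2-TZVP//B3LYP-D3(BJ)/def2-SVP in the gas phase and a barrier is counted from the separated molecules, unless something else is named. Counted so, the calculation gives a barrier of 7.5 kcal/mol at ωB97M-V/def2-TZVP//B3LYP-D3(BJ)/def2-SVP in the gas phase, in electronic energy, above the separated molecules. The blind forecast of 12.0 kcal/mol for the barrier in electronic energy above the separated molecules at ωB97M-V/def2-TZVP//B3LYP-D3(BJ)/def2-SVP in the gas phase was 4.5 kcal/mol too high.

That figure is one of several for the same saddle point. Zero-point energy comes in first, with a barrier of 7.9 kcal/mol at ωB97M-V/def2-TZVP//B3LYP-D3(BJ)/def2-SVP in the gas phase, in electronic energy with zero-point energy, above the separated molecules. The enthalpy of activation is the difference in enthalpy between the saddle point and the starting molecules, each enthalpy comprising electronic energy, zero-point energy, thermal energy and the pressure-volume term. The corresponding figure is a barrier of 7.8 kcal/mol at ωB97M-V/def2-TZVP//B3LYP-D3(BJ)/def2-SVP in the gas phase, in enthalpy, above the separated molecules. Free energy is the next kind, with a barrier of 20.8 kcal/mol at ωB97M-V/def2-TZVP//B3LYP-D3(BJ)/def2-SVP in the gas phase, in free energy (harmonic, 1 atm), above the separated molecules. The treatment of the low modes follows, with a barrier of 21.6 kcal/mol at ωB97M-V/def2-TZVP//B3LYP-D3(BJ)/def2-SVP in the gas phase, in free energy (low modes after Grimme, 1 atm), above the separated molecules. The standard state is the remaining choice, and here the count stands at a barrier of 19.7 kcal/mol at ωB97M-V/def2-TZVP//B3LYP-D3(BJ)/def2-SVP in the gas phase, in free energy (low modes after Grimme, 1 M), above the separated molecules.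

The count can also start elsewhere, at the complex that the two partners form on the way in. From that zero the calculation has a barrier of 12.1 kcal/mol at ωB97M-V/def2-TZVP//B3LYP-D3(BJ)/def2-SVP in the gas phase, in electronic energy, above the complex of the two partners. The same zero in free energy yields a barrier of 13.8 kcal/mol at ωB97M-V/def2-TZVP//B3LYP-D3(BJ)/def2-SVP in the gas phase, in free energy (low modes after Grimme, 1 M), above the complex of the two partners. Counted from the complex of the two partners the barrier in electronic energy at B3LYP-D3(BJ)/def2-SVP in the gas phase is 7.0 kcal/mol higher than counted from the separated molecules. The depth of the complex is no sharp number here: in a double-zeta basis close partners borrow each other's basis functions, and that lowers both the complex and the transition state by a few kcal/mol against the separated molecules.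

The step ends in the product. The path has a -114.7 kcal/mol reaction energy at ωB97M-V/def2-TZVP//B3LYP-D3(BJ)/def2-SVP in the gas phase, in electronic energy, between the minima at the two ends of the path. The same path shows a -111.7 kcal/mol reaction energy at B3LYP-D3(BJ)/def2-SVP in the gas phase, in electronic energy, between the minima at the two ends of the path. The step also has a -119.2 kcal/mol reaction energy at ωB97M-V/def2-TZVP//B3LYP-D3(BJ)/def2-SVP in the gas phase, in electronic energy, between the separate, relaxed molecules of the two sides. The blind forecast of -78.0 kcal/mol for the reaction energy in electronic energy between the separate, relaxed molecules of the two sides at ωB97M-V/def2-TZVP//B3LYP-D3(BJ)/def2-SVP in the gas phase was 41.2 kcal/mol too high.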